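Question: for the cycloaddition `F[C:4]([CH:3]=[CH2:6])=[CH2:1].O=C[C:5](Br)=[CH2:7]>>O=C[C@@:5]1(Br)[CH2:6][CH:3]=[C:4](F)[CH2:1][CH2:7]1`, how high is the barrier, what are the lengths of the two new bonds at the transition state, and where on the path does that transition state lie?

The forecaster could see the drawn structures, the bonds that change, the level and the medium. It could not see any computed energy, length, bond order or charge. To name the molecules, partner A is `[CH2:6]=[CH:3][C:4](=[CH2:1])F`, which bears C1, C3, C4 and C6, and partner B is `[CH2:7]=[C:5](Br)C=O`, which bears C5 and C7. As drawn, C4 carries the fluorine, and C5 carries both the bromine and the aldehyde group, while C7 is a plain methylene end. C6-C5 forms and C1-C7 forms, so a ring of six carbon atoms closes in the product. C3-C4 rises to a double bond. C6-C3 drops to a single bond, C4-C1 drops to a single bond and C5-C7 drops to a single bond.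

The forecaster reasoned that the bromine and the aldehyde group on C5 pull electron density out of the C5-C7 double bond. It reasoned that C7 would therefore be the more electron-poor carbon of that double bond and the more open one. The forecaster thought that the fluorine on C4 pushes some density toward C1, so that C1 should be the more nucleophilic end of the four-carbon unit. Bond formation at C5, with its two substituents, was expected to trail. From both arguments the forecaster concluded that C1-C7 should be the shorter of the two new bonds at the transition state. The forecaster argued that such a strongly activated double bond, helped by the aldehyde group in the endo arrangement, should keep the barrier on the low side for a cycloaddition. The forecaster pictured one bond only partly made and the other still long, and it reasoned that the saddle point should therefore come early on the path.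

Now the calculation, beginning with geometry. The reacting atoms form a ring of six atoms at the saddle point, in the endo arrangement with the aldehyde carbonyl group s-cis to the C5-C7 double bond, and the optimised structure has a single imaginary frequency of 474i cm-1. On the side of the substituted carbon it shows C6-C5 at 2.76 Å at the transition state. For this bond, the forecast of 2.50 Å for C6-C5 is 0.26 Å shorter than the calculated value. At the methylene end the same structure has C1-C7 at 2.01 Å. The forecast of 2.10 Å for C1-C7 is 0.09 Å longer than the calculated value and counts as a hit. At the other end of the path the ring shows C6-C5 at 1.53 Å at the product end of the path and C1-C7 at 1.54 Å.

The energies come next, and a convention is needed for them: what follows is electronic energy at ωB97X-D/def2-SVP on geometries from B3LYP-D3(BJ)/def2-SVP in the gas phase wherever nothing else is named, with each barrier counted from the separated molecules. With the geometry's own method the climb comes out as a barrier of 8.2 kcal/mol in electronic energy above the separated molecules at B3LYP-D3(BJ)/def2-SVP in the gas phase. That number can be split between the two molecules: the 15.0 kcal/mol of electronic energy to distort partner A, the 9.7 kcal/mol of electronic energy to distort partner B and the electronic interaction energy of -16.5 kcal/mol between them add up to the barrier of 8.2 kcal/mol in electronic energy above the separated molecules at B3LYP-D3(BJ)/def2-SVP in the gas phase. The orbitals of the separate molecules tell which pairing counts, because the gap from the HOMO of partner A to the LUMO of partner B at B3LYP-D3(BJ)/def2-SVP, 4.2 eV, is smaller than the gap from the HOMO of partner B to the LUMO of partner A at B3LYP-D3(BJ)/def2-SVP, 6.2 eV. The product side is reached with a reaction energy in electronic energy between the separate, relaxed molecules of the two sides at ωB97X-D/def2-SVP//B3LYP-D3(BJ)/def2-SVP in the gas phase that comes to -55.4 kcal/mol. The height that the question asks for is a barrier of 12.0 kcal/mol in electronic energy above the separated molecules at ωB97X-D/def2-SVP//B3LYP-D3(BJ)/def2-SVP in the gas phase. Against this value, the blind forecast of 17.0 kcal/mol for the barrier in electronic energy above the separated molecules at ωB97X-D/def2-SVP//B3LYP-D3(BJ)/def2-SVP in the gas phase lies 5.0 kcal/mol over the calculated value.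

What remains is the place of the saddle point on the path. A word on the measures used: the charges are IAO charges and the bond orders are of Wiberg's kind, in the IAO basis, at B3LYP-D3(BJ)/def2-SVP. In the calculation C1-C7 has made 49% of its change in bond order at the transition state, and C6-C5 has made 16% of its change in bond order. For the pair, the two forming bonds have made 32% of their change in bond order on average. The bonds of the old framework stand at a C6-C3 bond order of 1.66, a C4-C1 bond order of 1.39 and a C5-C7 bond order of 1.42. The coming double bond shows a C3-C4 bond order of 1.27. On the position of the transition state, the blind forecast that the transition state would be early holds: the saddle point is early. On the same geometries the more reliable ωB97M-V/def2-TZVP gives this step a barrier of 16.1 kcal/mol and a reaction energy of -49.3 kcal/mol.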